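Which bonds have to be made and broken in `CC(=O)/[CH:9]=[N+:2](/C)[O-:1].[CH:7]#[CH:8]>>CC(=O)[C@@H:9]1[N:2](C)[O:1][CH:8]=[CH:7]1`? C9-C7 and O1-C8 are the new bonds. C9-N2 drops to a single bond, and C7-C8 goes from a triple bond to a double bond. Read off the drawing, C9, N2, O1, C8 and C7 make up a ring of five atoms in the product, with the acetyl group on C9 and the methyl group on N2. The step drawn here, read from left to right, is a 1,3-dipolar cycloaddition of a nitrone to an alkyne.

A barrier belongs to a level, and the first thing to ask is where the geometry comes from. The saddle point and the minima on both sides were optimised at B3LYP-D3(BJ)/def2-SVP, and each other level below is a single point on those geometries. At the saddle point the five reacting atoms form a ring, in the s-trans form: the carbonyl group on C9 has its oxygen on the side of its bond to C9 away from the double bond C9-N2.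

Two questions stay open: how high is the barrier, and how far does that number differ from one level to another? Unless something else is named, barriers are counted from the separated molecules and given in electronic energy, in the gas phase, at B3LYP-D3(BJ)/def2-SVP. The first answer is a barrier that comes to 8.6 kcal/mol in electronic energy above the separated molecules at B3LYP-D3(BJ)/def2-SVP in the gas phase. And what does the whole step deliver? Its balance is a reaction energy that comes to -48.0 kcal/mol in electronic energy between the separate, relaxed molecules of the two sides at B3LYP-D3(BJ)/def2-SVP in the gas phase.

What does a new basis set alone do to these figures? The next level shares its functional with the first and swaps the basis set. It yields a barrier that comes to 7.6 kcal/mol in electronic energy above the separated molecules at B3LYP-D3(BJ)/6-31G(d)//B3LYP-D3(BJ)/def2-SVP in the gas phase, with a reaction energy that comes to -50.3 kcal/mol in electronic energy between the separate, relaxed molecules of the two sides at B3LYP-D3(BJ)/6-31G(d)//B3LYP-D3(BJ)/def2-SVP in the gas phase. With B3LYP-D3(BJ)/def2-SVP as the reference, B3LYP-D3(BJ)/6-31G(d)//B3LYP-D3(BJ)/def2-SVP moves the barrier, counted from the separated molecules, by no more than 1.0 kcal/mol, in electronic energy in the gas phase: the two values count as about the same.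

And a new functional? Two further levels keep the first basis set and bring in other functionals. The first of these yields a barrier that comes to 6.8 kcal/mol in electronic energy above the separated molecules at PBE0-D3(BJ)/def2-SVP//B3LYP-D3(BJ)/def2-SVP in the gas phase, with a reaction energy that comes to -55.9 kcal/mol in electronic energy between the separate, relaxed molecules of the two sides at PBE0-D3(BJ)/def2-SVP//B3LYP-D3(BJ)/def2-SVP in the gas phase. With B3LYP-D3(BJ)/def2-SVP as the reference, PBE0-D3(BJ)/def2-SVP//B3LYP-D3(BJ)/def2-SVP gives a barrier, counted from the separated molecules, that is 1.8 kcal/mol lower, in electronic energy in the gas phase. The second yields a barrier that comes to 10.6 kcal/mol in electronic energy above the separated molecules at ωB97X-D/def2-SVP//B3LYP-D3(BJ)/def2-SVP in the gas phase, with a reaction energy that comes to -54.1 kcal/mol in electronic energy between the separate, relaxed molecules of the two sides at ωB97X-D/def2-SVP//B3LYP-D3(BJ)/def2-SVP in the gas phase. With B3LYP-D3(BJ)/def2-SVP as the reference, ωB97X-D/def2-SVP//B3LYP-D3(BJ)/def2-SVP gives a barrier, counted from the separated molecules, that is 2.0 kcal/mol higher, in electronic energy in the gas phase.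

One level remains, and it brings a new functional and a new basis set at once. What does it give on the same geometries? It yields a barrier that comes to 12.0 kcal/mol in electronic energy above the separated molecules at ωB97M-V/def2-TZVP//B3LYP-D3(BJ)/def2-SVP in the gas phase, with a reaction energy that comes to -50.4 kcal/mol in electronic energy between the separate, relaxed molecules of the two sides at ωB97M-V/def2-TZVP//B3LYP-D3(BJ)/def2-SVP in the gas phase. With B3LYP-D3(BJ)/def2-SVP as the reference, ωB97M-V/def2-TZVP//B3LYP-D3(BJ)/def2-SVP gives a barrier, counted from the separated molecules, that is 3.4 kcal/mol higher, in electronic energy in the gas phase.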